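How can one saddle point carry several barriers, and which of them is the barrier of this step?

Begin with the structures. `C1CC[N:6](C[C@H]2CC3C[C@H](O)[C@@H](CC=3C2)O)CC1.[CH3:3][Br:5]>>[CH3:3][N+:6]1(CCCCC1)C[C@@H]1CC2C[C@@H](O)[C@@H](O)CC=2C1.[Br-:5]` On the left, N6 carries three carbon groups and no hydrogen. Two of these belong to its own ring, and the third is a methylene that links it to the fused carbon rings, where the two hydroxyl groups stand. C3 carries three hydrogens and Br5. On the right, N6 bears a positive charge and four carbon groups, and the bromide stands alone. Between the two sides, N6-C3 forms and C3-Br5 breaks.

As drawn, the step is an SN2 attack on an alkyl halide by a tertiary amine.

How high does the saddle point of this step lie, in which kind of energy, and counted from what? Here, gas-phase electronic energy is meant, measured from the isolated molecules, save where noted. The energies and coordinates come from OrbMol v2 (a neural network potential).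

On that convention this step carries a 24.7 kcal/mol barrier, in electronic energy, above the isolated molecules. The barrier is that of one starting conformer.

What changes once the vibrations enter? The treatment of low modes after Grimme places each vibration's entropy between that of a harmonic oscillator and that of a free rotor, closer to the rotor the softer the vibration, while zero-point energy and enthalpy stay harmonic. The barrier counted from the separate molecules rises by 13.6 kcal/mol as free energy (low modes treated after Grimme, 1 atm and 298 K) takes the place of electronic energy. In that kind of energy this step shows a 38.3 kcal/mol barrier, in free energy, above the separate molecules.

And what else can serve as the zero? The substrate and the bromomethane can also be taken as a pair held together, a minimum in its own right. From the partners' complex the electronic barrier is 3.6 kcal/mol higher than from the separated molecules. Read this way, the step shows a 28.3 kcal/mol barrier, in electronic energy, above the complex of the two partners. Its counterpart is a 31.3 kcal/mol barrier, in free energy, above the complex of the two partners. The potential stands in for ωB97M-V in def2-TZVPD.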